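Notes to self, reading the drawing before anything else: `Br[C:3]#[N+:9][O-:4].C[C@H](Br)[CH:6]=[O:8]>>C[C@H](Br)[C@@H:6]1[O:4][N:9]=[C:3](Br)[O:8]1`. In the left-hand molecule, `[O-:4][N+:9]#[C:3]Br`, a bromine sits directly on C3. C3 is triple-bonded to N9, which carries the formal plus charge, and N9 is bonded to O4, which carries the formal minus charge. The right-hand molecule, `C[C@H](Br)[CH:6]=[O:8]`, is an aldehyde: C6 bears one hydrogen and is double-bonded to O8. Next to C6 stands a stereocentre with a bromine, a methyl group and a hydrogen on it, so the second bromine of the system is one carbon away from a reacting atom.

As drawn, from left to right, this step is a 1,3-dipolar cycloaddition of a nitrile oxide to a carbonyl group.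

Now the pairing of the atoms. C3 and O4 are the two ends of the three-atom unit, and C6 and O8 are the two ends of the carbonyl group. C3-O8 forms, joining the aldehyde oxygen to the carbon that bears bromine. O4-C6 forms, joining the negatively charged oxygen to the aldehyde carbon. O8-C6 drops to a single bond. C3-N9, drawn triple on the left, is drawn double on the right. The formal charges on N9 and O4 are gone from the drawing of the product. At the saddle point the reacting atoms form a ring of five atoms.

What is new in `C[C@H](Br)[C@@H:6]1[O:4][N:9]=[C:3](Br)[O:8]1` is a ring of five atoms, closed by the two new bonds. C3 now bears bromine and two ring neighbours, O8 and N9. C6 now bears hydrogen, both ring oxygens and the bromoethyl side chain, and it is drawn as a second stereocentre.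

Geometries from B3LYP-D3(BJ)/def2-SVP; on them electronic energies in the gas phase, barriers from the separated molecules. This step's barrier reads 8.8 kcal/mol at B3LYP-D3(BJ)/def2-SVP and 10.6 kcal/mol at ωB97M-V/def2-TZVP, a move by +1.8 kcal/mol. The 42 steps of its class computed alike show +2.0 kcal/mol in the median for that change, eight of ten between +1.5 kcal/mol and +2.7 kcal/mol: this step lies inside that span. The barrier at B3LYP-D3(BJ)/def2-SVP with the class's median added came within 0.7 kcal/mol of the barrier at ωB97M-V/def2-TZVP in eight of ten or more of these steps: allow for as much on a next step of the class. This step's own sum, 10.8 kcal/mol, misses its barrier at ωB97M-V/def2-TZVP by 0.2 kcal/mol: within the allowance; taken as it is, the barrier at B3LYP-D3(BJ)/def2-SVP misses that at ωB97M-V/def2-TZVP by 1.8 kcal/mol; this step is itself among the 42 steps counted.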